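`[Cu:2]<-1(<-[CH2:1]=[CH:5]1Cn1c(cs/c1=N/N=C/c1cccs1)-c1ccccc1)([B:3]1OCCO1)<-[C:4]1N(C=CN1c1c(cccc1C)C)c1c(cccc1C)C`

On both sides of this step the carbene C4 stays on Cu2, B3 keeps its ring with the ethane-diol bridge, and the thiazoline-type ring, with its phenyl group and its azine chain capped by a thienyl group, rides along untouched. C5 stays on Cu2 too, and it keeps the methylene that ties it to the ring nitrogen. Here is the step: `[Cu:2]<-1(<-[CH2:1]=[CH:5]1Cn1c(cs/c1=N/N=C/c1cccs1)-c1ccccc1)([B:3]1OCCO1)<-[C:4]1N(C=CN1c1c(cccc1C)C)c1c(cccc1C)C>>[Cu:2]([C@@H:5](Cn1c(-c2ccccc2)cs/c1=N/N=C/c1cccs1)[CH2:1][B:3]1OCCO1)<-[C:4]1N(C=CN1c1c(C)cccc1C)c1c(cccc1C)C`. Arrows mark ligand atoms that lend electrons to the metal, and arrows from neighbouring carbons stand for one side-on hold. The ligands on Cu2 at the start include a dixylyl imidazolylidene carbene and a boryl group, and alongside them the alkene C5-C1 sits on the metal through both carbons. The drawing shows an insertion of an alkene into a copper-boron bond that leaves copper on the inner carbon. As the drawing has it, C1-B3 forms, and Cu2-B3 and Cu2-C1 break. Both geometries and energies were computed with a neural network potential, OrbMol v2; OrbMol v2 approximates ωB97M-V/def2-TZVPD, and a small network trained at this level on like steps corrected both geometries and energies. All three points were calculated as singlets. Two scope notes for later: no other reactive group of the molecule was examined, and the direction of addition was fixed by the drawing and not chosen by the calculation, and the direction that puts Cu2 on C1 is not covered here.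

The forecaster saw the structures, the type of step, the method and a remark on the start, but no number. The forecaster read the start as a three-coordinate copper complex with the alkene held side-on, and it judged that hold to be only modest, since the carbene and the boryl group both push electron density onto copper, leaving little stabilisation to lose on the way up. It reasoned that B3, in a ring with two oxygens and no bulky methyl groups, kept an accessible, partly empty orbital that could take electron density from the terminal carbon C1, which sent boron to the unhindered end and left copper on C5, and it counted this polarity match in the step's favour. For the saddle point it pictured an early-to-middle, four-centred arrangement, with the alkene stretched and rotated into the plane holding copper and boron. It expected the ortho methyl groups of the dixylyl carbene to add only slight strain against the branched substituent on C5, and it judged that the large thiazoline-type group would do little to the barrier beyond perhaps some dispersion contact. The forecaster also reasoned that trading a weak alkene hold and a copper-boron bond for strong carbon-boron and copper-carbon sigma bonds, with a nearly linear two-coordinate copper alkyl left behind, made the step clearly downhill. Finally it expected Cu2-B3 to stretch only moderately at the transition state, as boron stayed bridged between copper and C1.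

The scale is gas-phase electronic energy, from the starting form. The step climbs with a barrier that comes to 15.1 kcal/mol. A single starting conformer underlies the barrier. Counted from the start, the final form is 18.9 kcal/mol lower. Scoring the energies first: on the barrier the forecaster gave 11.0 kcal/mol, which is 4.1 kcal/mol too low, and the guess for end minus start, -25.0 kcal/mol, lay 6.1 kcal/mol too low.

Now the geometry. How far did Cu2-B3 stretch? Cu2-B3 passes from 2.04 Å in the starting form to 2.07 Å at the top of the barrier. The guess of 2.18 Å for Cu2-B3 at the saddle point turned out 0.11 Å too long. What about the metal's hold on the alkene end? Cu2-C1 runs from 2.03 Å through 2.02 Å at the top of the barrier to 2.97 Å. And the two carbons that stay on the metal throughout? Cu2-C5 stands at 1.99 Å at the top of the barrier, against 2.08 Å in the starting form and 1.96 Å in the final form, and Cu2-C4 is 1.96 Å in the starting form, 1.88 Å at the top of the barrier and 1.92 Å in the final form. At the top of the barrier C5-C1 stands at 1.49 Å; it is 1.39 Å in the starting form and 1.55 Å in the final form. In the final form C1-B3 reads 1.55 Å. No length is given for C1-B3 in the transition structure, where the method is less certain.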